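Note to self, bonds first, as drawn in `C1N(CCN(C)C1)c1c(N2CCN(CC2)C)nc2c[c:5]([Cl:4])cc(N)c2n1.n1ccc[n-:3]1>>c1(N)c2nc(c(nc2c[c:5](-[n:3]2nccc2)c1)N1CCN(CC1)C)N1CCN(CC1)C.[Cl-:4]`: C5-N3 forms and C5-Cl4 breaks. Both bonds are at C5, and those two are the only bonds that change. The drawing shows an attack by an anionic nucleophile at an aromatic carbon that carries a halogen. In the substrate C5 carries Cl4 and has a hydrogen-bearing ring carbon on either side. The same ring carries an amino group and is fused to a second ring with two nitrogens, and two neighbouring carbons of that second ring each carry a methylpiperazine ring. In the pyrazolide the formal negative charge stands on N3. In the products N3 is bonded to C5 and the charge stands on Cl4, now a chloride ion.

So what do I write down as the barrier of this one saddle point? In which kind of energy, and counted from what? Convention for everything below: counting starts at the separated molecules, in gas-phase electronic energy, save where noted. A neural network potential named OrbMol v2 produced energies and structures. For this saddle point the calculation gives a barrier that comes to 7.1 kcal/mol in electronic energy above the separated molecules. The path started from a single starting conformer.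

Now the kind of energy, moving on from the bare electronic value. In free energy (298 K, 1 atm, Grimme's treatment of low modes), the barrier counted from the separate molecules is 12.4 kcal/mol higher than in electronic energy. The saddle point then has a barrier that comes to 19.5 kcal/mol in free energy above the separated molecules. Low modes after Grimme means this: each vibration's entropy lies between that of a harmonic oscillator and that of a free rotor, and the softer the vibration, the closer to the rotor, while zero-point energy and enthalpy stay harmonic.

Next question: from where is the count made? The two molecules can be taken as separate, or as the pair that they form once they have come together. From the two partners' complex the electronic barrier is 23.3 kcal/mol higher than from the isolated molecules. For the same saddle point the calculation also has a barrier that comes to 30.4 kcal/mol in electronic energy above the complex of the two partners. The free-energy counterpart comes out as a barrier that comes to 30.0 kcal/mol in free energy above the complex of both partners.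

The step has a reaction energy that comes to -26.9 kcal/mol in electronic energy between the minima at either end, with the products together as one complex (a count from the complex of the reactants, not from the separated molecules). The potential stands in for ωB97M-V with def2-TZVPD. To match DFT on steps of this kind, the energy of the saddle point was lowered by three tenths of a kcal/mol.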